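`N#CC[C:8](CC#N)=[S+:7][O-:5].c1coc(C[C:9]#[CH:1])n1`

Two cyanomethyl groups sit on C8 of the sulfine, and C8 is doubly bonded to S7, which carries O5; the drawing places a positive formal charge on S7 and a negative one on O5. In the alkyne, C1 is the terminal carbon and bears a hydrogen, while the inner carbon C9 carries a methylene group that links it to the oxazole ring, at the ring carbon between the ring oxygen and the ring nitrogen. The step as drawn is `N#CC[C:8](CC#N)=[S+:7][O-:5].c1coc(C[C:9]#[CH:1])n1>>N#CC[C:8]1(CC#N)[S:7][O:5][CH:1]=[C:9]1Cc1ncco1`. The sulfine offers a chain of three atoms, C8, S7 and O5, with C8 and O5 as its ends, and the alkyne offers two neighbouring carbons, C9 and C1. The product shows how the ends are paired: C8 is joined to C9, the carbon with the methylene group, and O5 is joined to the terminal carbon C1. A ring of five atoms thus closes, running C8, S7, O5, C1, C9 and back to C8. Two bonds form in the same step, and none breaks as drawn. C8-S7 drops to a single bond, and C9-C1 drops to a double bond, so C1 keeps its hydrogen as a ring alkene carbon. S7-O5 is drawn as a single bond on both sides of the arrow, and S7 and O5 bear no formal charge in the product. C8 ends up as a ring carbon with four single bonds: to S7, to C9 and to the two cyanomethyl groups. How high is the barrier to this ring closure?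

Each number in a solvent rests on single points at the gas-phase geometries, in electronic energy at B3LYP-D3(BJ)/def2-SVP, and is set against the gas phase; the barrier is counted from the complex of the two partners; up to 0.5 kcal/mol counts as about the same. The calculation finds a barrier of 23.0 kcal/mol in the gas phase. The conductor-like model raises the barrier by 0.1 kcal/mol in acetonitrile and raises it by 0.1 kcal/mol in toluene: both count as about the same as in the gas phase. SMD lowers the barrier by 0.1 kcal/mol in acetonitrile and raises it by 0.2 kcal/mol in toluene: both count as about the same as in the gas phase. The conductor-like model and SMD lie within 0.5 kcal/mol of each other in the barrier, for each solvent. The oxazole ring and both cyano groups stand outside the reacting atoms. By charge is meant the IAO charge. The labelled atoms are C8, S7 and O5 of the sulfine and C1 and C9 of the alkyne: C8-C9 and O5-C1 form, C8-S7 drops to a single bond and C9-C1 drops to a double bond. Signs aside, the labelled atoms bear 0.42 e less charge at the transition state than at the reactant end of the path. Take 100 steps computed alike whose labelled atoms bear over 0.10 e less charge, signs aside, at the transition state: acetonitrile in the conductor-like model lowers the barrier in 31 of them, leaves it about the same in 35 and raises it in 34; this step is among the 35 with about the same barrier; in SMD acetonitrile leaves this step's barrier about the same. Oxidised sulfur needs a larger basis than def2-SVP. With the geometries unchanged, a better level, ωB97M-V/def2-TZVP, gives this step a gas-phase barrier of 30.7 kcal/mol.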